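Can you walk me through this step, `O=[S:6]1(=O)[CH2:3][CH:4]=[CH:1][C@@H:7]1c1ccccc1Cl>>O=[S:6]=O.Clc1ccccc1/[CH:7]=[CH:1]/[CH:4]=[CH2:3]`, and tell me how high the climb is?

Gladly, and we start with nothing but the drawing. The reactant is a five-membered ring. Sulfur S6 sits in that ring and bears two oxygens. On one side of it stands C3, a plain methylene. On the other side stands C7, which carries one hydrogen and a phenyl ring, and that phenyl ring has a chlorine on the carbon next to the point of attachment. Between these two carbons lie C4 and C1, joined by the ring's double bond: C4 is the neighbour of C3, and C1 is the neighbour of C7. The two carbons bonded to sulfur therefore differ in what they carry, and each sits next to one end of the double bond.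

Now compare the two sides of the arrow. On the right, `O=[S:6]=O` stands as a separate molecule, and the four carbons have become the open chain of the diene `[CH2:3]=[CH:4]/[CH:1]=[CH:7]/c1ccccc1Cl`. Reading the drawing, C3-S6 breaks and C7-S6 breaks. C3-C4 rises to a double bond, C1-C7 rises to a double bond, and C4-C1 drops to a single bond. As drawn, from left to right, this step is a cheletropic loss of sulfur dioxide from a 3-sulfolene to a diene.

Before any numbers, let us hear a blind forecast made from the structures alone. The forecaster reasoned that the bond to C7 was benzylic and that the character developing at C7 would be delocalised into the phenyl ring. It expected C7-S6 to change before C3-S6. It thought that benzylic help of this moderate kind would leave one concerted stage with a single transition state. The forecaster expected the transition state to sit about midway, a central one. The forecaster thought that trading two carbon-sulfur bonds for conjugation would make the step a demanding one, and it expected the aryl group to lower the barrier slightly.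

Now to the calculation, with two conventions for all that comes. Barriers are counted from the minimum at the reactant end of the path; unless something else is named they are given in electronic energy, in the gas phase, at B3LYP-D3(BJ)/def2-SVP. By bond order is meant the Wiberg bond order in the IAO basis, by charge the IAO charge.

Where does the transition state lie on the way? The transition state comes at 46% of the stretch of the path in which the bonds change. At that saddle point, look at the two ring bonds to sulfur: at 46% of the stretch of the path in which the bonds change the electronic energy at B3LYP-D3(BJ)/def2-SVP in the gas phase is 15.4 kcal/mol above the minimum at the reactant end of the path, with C3-S6 at 2.22 Å (bond order 0.40), C7-S6 at 2.41 Å (0.28).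

How high is the climb to that point? The calculation gives a barrier in electronic energy above the minimum at the reactant end of the path at B3LYP-D3(BJ)/def2-SVP in the gas phase that comes to 15.4 kcal/mol. Beside it stands a barrier in electronic energy above the minimum at the reactant end of the path at ωB97M-V/def2-TZVP//B3LYP-D3(BJ)/def2-SVP in the gas phase that comes to 28.8 kcal/mol. On the height of the climb, the blind forecast of 33.0 kcal/mol for the barrier in electronic energy above the minimum at the reactant end of the path at B3LYP-D3(BJ)/def2-SVP in the gas phase was 17.6 kcal/mol too high. As for the place of the saddle point, the blind forecast that the transition state would be central holds: judged by how far the bond changes have come, the transition state is central.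

Next comes your other natural question: do the two carbon-sulfur bonds go together, or one after the other? C7-S6 reaches half of its change at 39% of the stretch of the path in which the bonds change, and C3-S6 reaches half of its change at 48% of that stretch. The blind forecast that C7-S6 would change before C3-S6 along the path has the numbers leaning in its favour: they put C7-S6 ahead, though not by enough on every measure for a firm call.

The shape of the whole path is the remaining matter: the forecast that the path would run in one stage holds: the path has a single stage.

Past the saddle point, look again at the same two ring bonds and ask what is left of them, and watch the energy as well. At 76% of the stretch of the path in which the bonds change the electronic energy at B3LYP-D3(BJ)/def2-SVP in the gas phase is 8.9 kcal/mol above the minimum at the reactant end of the path, with C3-S6 at 2.65 Å (bond order 0.12), C7-S6 at 2.67 Å (0.09). At 76% of that stretch the path is not yet at its end: the energy there lies 10.7 kcal/mol above the minimum at the product end of the path. The step as a whole has a reaction energy in electronic energy between the minima at the two ends of the path at B3LYP-D3(BJ)/def2-SVP in the gas phase that comes to -1.8 kcal/mol. For steps of this kind the more reliable ωB97M-V/def2-TZVP puts the reaction energy about 13 kcal/mol higher than B3LYP-D3(BJ)/def2-SVP does, which would make it about +11 kcal/mol for this step. In electronic energy the step is therefore uphill, not downhill.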